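`C[N:9](C)Cc1c(F)c(F)c(F)c(F)c1F.C#C[CH2:5][Br:8]`

Student: When people quote "the barrier" for this step, which number do they mean?

Tutor: Let us start with the molecules as drawn. N9 carries two methyl groups and a benzylic methylene whose ring bears five fluorines. C5 carries two hydrogens and stands between the carbon of a triple bond and Br8. The reaction as drawn is `C[N:9](C)Cc1c(F)c(F)c(F)c(F)c1F.C#C[CH2:5][Br:8]>>C#C[CH2:5][N+:9](C)(C)Cc1c(F)c(F)c(F)c(F)c1F.[Br-:8]`. The bond N9-C5 forms and the bond C5-Br8 breaks, and the right side holds a cation and a bromide anion.

As drawn, from left to right, this step is a Menshutkin reaction (an amine with an alkyl halide).

Before any numbers, consider what the structures alone suggested. A blind forecaster reasoned that the five fluorines would make this amine less nucleophilic than a simple tertiary amine. The forecaster reasoned that the triple bond beside C5 would lower the barrier against a plain primary bromide. The forecaster judged the barrier from the balance of those two effects. For the overall energy, the forecaster reasoned that the new carbon-nitrogen bond would be strong, but that the lost carbon-bromine bond and the cost of separating charge would nearly offset it. It expected the fluorinated ring to leave the step less downhill than for an ordinary amine.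

Now fix the convention: the level is ωB97M-V/def2-TZVP//B3LYP-D3(BJ)/ma-def2-SVP (with p functions on hydrogen) in a conductor-like polarizable continuum model of acetonitrile and the energies are given in electronic energy, unless something else is named; a barrier is counted from the separated molecules; the geometries were optimised in that medium too. In the calculation, the saddle point carries a barrier in electronic energy above the separated molecules at ωB97M-V/def2-TZVP//B3LYP-D3(BJ)/ma-def2-SVP (with p functions on hydrogen) in a conductor-like polarizable continuum model of acetonitrile that comes to 10.9 kcal/mol.

The blind forecast of 21.0 kcal/mol for the barrier in electronic energy above the separated molecules at ωB97M-V/def2-TZVP//B3LYP-D3(BJ)/ma-def2-SVP (with p functions on hydrogen) in a conductor-like polarizable continuum model of acetonitrile was 10.1 kcal/mol too high.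

That is one rung of a ladder, so let us climb it. The next rung holds a barrier in electronic energy with zero-point energy above the separated molecules at ωB97M-V/def2-TZVP//B3LYP-D3(BJ)/ma-def2-SVP (with p functions on hydrogen) in a conductor-like polarizable continuum model of acetonitrile that comes to 11.8 kcal/mol. Above it stands a barrier in enthalpy above the separated molecules at ωB97M-V/def2-TZVP//B3LYP-D3(BJ)/ma-def2-SVP (with p functions on hydrogen) in a conductor-like polarizable continuum model of acetonitrile that comes to 12.0 kcal/mol.

The rung after that is the quantity that enters the rate of a step: the full thermodynamic cost of reaching the saddle point at a given temperature.

Its harmonic form comes out as a barrier in free energy (harmonic, 1 atm) above the separated molecules at ωB97M-V/def2-TZVP//B3LYP-D3(BJ)/ma-def2-SVP (with p functions on hydrogen) in a conductor-like polarizable continuum model of acetonitrile that comes to 23.4 kcal/mol. Another treatment of the vibrations yields a barrier in free energy (low modes after Grimme, 1 atm) above the separated molecules at ωB97M-V/def2-TZVP//B3LYP-D3(BJ)/ma-def2-SVP (with p functions on hydrogen) in a conductor-like polarizable continuum model of acetonitrile that comes to 24.9 kcal/mol. The standard state is the remaining choice on the ladder. For that choice, the harmonic treatment yields a barrier in free energy (harmonic, 1 M) above the separated molecules at ωB97M-V/def2-TZVP//B3LYP-D3(BJ)/ma-def2-SVP (with p functions on hydrogen) in a conductor-like polarizable continuum model of acetonitrile that comes to 21.5 kcal/mol. The other treatment of the vibrations yields a barrier in free energy (low modes after Grimme, 1 M) above the separated molecules at ωB97M-V/def2-TZVP//B3LYP-D3(BJ)/ma-def2-SVP (with p functions on hydrogen) in a conductor-like polarizable continuum model of acetonitrile that comes to 23.0 kcal/mol.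

Up to now the count has begun at the separated molecules. The two partners also form a complex at the reactant end of the path, and that minimum is a second zero.

Counted from the complex of the two partners the barrier in electronic energy at B3LYP-D3(BJ)/ma-def2-SVP (with p functions on hydrogen) in a conductor-like polarizable continuum model of acetonitrile is 4.0 kcal/mol higher than counted from the separated molecules. One caution: in a basis of this size each partner borrows the other's basis functions once the two are close, which lowers the complex and the transition state by a few kcal/mol against the separated molecules (basis-set superposition).

Now for the climb from the complex itself. The second zero gives a barrier in electronic energy above the complex of the two partners at ωB97M-V/def2-TZVP//B3LYP-D3(BJ)/ma-def2-SVP (with p functions on hydrogen) in a conductor-like polarizable continuum model of acetonitrile that comes to 13.7 kcal/mol. Its counterpart on the free-energy rung is a barrier in free energy (harmonic, 1 M) above the complex of the two partners at ωB97M-V/def2-TZVP//B3LYP-D3(BJ)/ma-def2-SVP (with p functions on hydrogen) in a conductor-like polarizable continuum model of acetonitrile that comes to 16.2 kcal/mol.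

So your answer is that a quoted barrier needs its kind of energy and its zero named beside it. Where does the step lead?

The calculation gives the step a reaction energy of -23.5 kcal/mol in electronic energy between the minima at the two ends of the path at ωB97M-V/def2-TZVP//B3LYP-D3(BJ)/ma-def2-SVP (with p functions on hydrogen) in a conductor-like polarizable continuum model of acetonitrile. It also has a reaction energy of -23.6 kcal/mol in electronic energy between the minima at the two ends of the path at B3LYP-D3(BJ)/ma-def2-SVP (with p functions on hydrogen) in a conductor-like polarizable continuum model of acetonitrile. The two sides show a reaction energy of -19.2 kcal/mol in electronic energy between the separate, relaxed molecules of the two sides at ωB97M-V/def2-TZVP//B3LYP-D3(BJ)/ma-def2-SVP (with p functions on hydrogen) in a conductor-like polarizable continuum model of acetonitrile.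

The blind forecast of -6.0 kcal/mol for the reaction energy in electronic energy between the separate, relaxed molecules of the two sides at ωB97M-V/def2-TZVP//B3LYP-D3(BJ)/ma-def2-SVP (with p functions on hydrogen) in a conductor-like polarizable continuum model of acetonitrile was 13.2 kcal/mol too high.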